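Notes to self on what "the barrier" means for this lactone. Start from the drawing: `O=[C:7]1[CH2:2][C:3](c2ccco2)=[CH:9][CH2:8][O:6]1`. The molecule has a six-membered ring holding an ester group. C7 is the carbonyl carbon, bonded to the ring oxygen O6 and to the methylene C2. C3 carries the furyl group and is double-bonded to C9, and the methylene C8 links C9 to O6. To reach `O=[C:7]=[O:6]` and `[CH2:8]=[CH:9][C:3](=[CH2:2])c1ccco1`, C2-C7 breaks and C8-O6 breaks. In the drawn structures C2-C3 rises to a double bond, C9-C8 rises to a double bond, O6-C7 rises to a double bond, and C3-C9 drops to a single bond.

The forecaster reasoned that the two breaking bonds must be given up before the new pi bonds pay anything back. It reasoned that carbon dioxide becomes very stable only once O6 has turned into a carbonyl oxygen, so that the ester oxygen on C7 should help only a bit. The forecaster thought that the furyl group could spread out the character developing at C2 and C3, which should take something off the climb. For the reaction energy, the forecaster argued that two sigma bonds are traded for two pi bonds, so that the step should be close to thermoneutral and slightly uphill.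

Convention before any energy: what follows is electronic energy at ωB97M-V/def2-TZVP on geometries from B3LYP-D3(BJ)/def2-SVP in the gas phase wherever nothing else is named, with each barrier counted from the reactant at its lowest located minimum. For the climb to the saddle point the calculation gives a barrier of 43.4 kcal/mol in electronic energy above the reactant at its lowest located minimum at ωB97M-V/def2-TZVP//B3LYP-D3(BJ)/def2-SVP in the gas phase. The blind forecast of 47.0 kcal/mol for the barrier in electronic energy above the reactant at its lowest located minimum at ωB97M-V/def2-TZVP//B3LYP-D3(BJ)/def2-SVP in the gas phase lies 3.6 kcal/mol over the calculated value. On the balance between the two sides, the blind forecast of 4.0 kcal/mol for the reaction energy in electronic energy between the separate, relaxed molecules of the two sides at ωB97M-V/def2-TZVP//B3LYP-D3(BJ)/def2-SVP in the gas phase lies 0.9 kcal/mol under the calculated value and counts as a hit.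

Now the starting point of the count. Taken from the other zero, the same saddle point has a barrier of 41.8 kcal/mol in electronic energy above the minimum at the reactant end of the path at ωB97M-V/def2-TZVP//B3LYP-D3(BJ)/def2-SVP in the gas phase.

Next the level of theory on fixed geometries: keeping the structures of the saddle point and of the minima on both sides as B3LYP-D3(BJ)/def2-SVP gave them, the barrier in electronic energy above the reactant at its lowest located minimum in the gas phase is 37.2 kcal/mol at B3LYP-D3(BJ)/def2-SVP, 36.7 kcal/mol at B3LYP/6-31G(d), 33.9 kcal/mol at B3LYP-D3(BJ)/def2-TZVP, 43.7 kcal/mol at M06-2X/6-311+G(d,p) and 43.4 kcal/mol at ωB97M-V/def2-TZVP. As shifts against the geometry's own level, set against B3LYP-D3(BJ)/def2-SVP, B3LYP-D3(BJ)/def2-TZVP//B3LYP-D3(BJ)/def2-SVP lowers the barrier, counted from the reactant at its lowest located minimum, by 3.3 kcal/mol, both in electronic energy in the gas phase. For the other functional, set against B3LYP-D3(BJ)/def2-SVP, M06-2X/6-311+G(d,p)//B3LYP-D3(BJ)/def2-SVP raises the barrier, counted from the reactant at its lowest located minimum, by 6.5 kcal/mol, both in electronic energy in the gas phase.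

Finally the media. For acetonitrile, going from the gas phase to the SMD (solvation model based on density) continuum model of acetonitrile at B3LYP-D3(BJ)/def2-SVP, in electronic energy, lowers the barrier, counted from the reactant at its lowest located minimum, by 4.0 kcal/mol. For toluene, going from the gas phase to the SMD (solvation model based on density) continuum model of toluene at B3LYP-D3(BJ)/def2-SVP, in electronic energy, lowers the barrier, counted from the reactant at its lowest located minimum, by 1.6 kcal/mol.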